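`C/[N:6]=[NH+:2]/[C-:8](C)N.[CH4:3]`

Which bonds are made and broken among C8, C3, N6 and H3 is read from the drawn reaction: `C/[N:6]=[NH+:2]/[C-:8](C)N.[CH4:3]>>C[NH:6][NH:2][C:8](C)(N)[CH3:3]`. The class of this step gathers steps that start from two molecules, drawn from a public data set and recomputed alike, in each of which, as here, a carbon-carbon bond forms, a hydrogen-nitrogen bond forms, a carbon-hydrogen bond breaks and a nitrogen-nitrogen double bond becomes a single bond. Of a structure only the changing bonds, and which of them have an atom in common, decide on membership; 9 non-hydrogen atoms is the largest member's size. The first molecule is an open chain bearing formal charges of opposite sign on two neighbouring atoms. N6 carries a methyl group and is joined by a double bond to N2. N2 carries one hydrogen and the positive charge, and a single bond links it to C8. C8 carries the negative charge, a methyl group and an amino group, and it has no hydrogen. The second molecule is methane, in which C3 holds H3 and three further hydrogens. In this step C3-H3 breaks, C3 bonds to C8 and H3 bonds to N6, the two atoms on either side of N2. New in the neutral open-chain product are the C8-C3 bond, which gives C8 a second methyl group beside its amino group, and the N6-H3 bond, which leaves N6 with a methyl group, the former H3 and a single bond to N2. N2 bears one hydrogen, and neither formal charge remains. Both barriers are electronic energies in the gas phase, counted from the separated molecules, on geometries from B3LYP-D3(BJ)/def2-SVP. The barrier of this step: 36.6 kcal/mol at M06-2X/def2-TZVP; 35.3 kcal/mol at ωB97M-V/def2-TZVP; the move, -1.3 kcal/mol. Eight of ten of the 44 steps of its class computed alike show a move between -1.4 kcal/mol and -0.1 kcal/mol, with a median of -0.9 kcal/mol: this step lies inside that span. With the median of the class added, the barrier at M06-2X/def2-TZVP met the one at ωB97M-V/def2-TZVP within 0.8 kcal/mol in eight of ten or more of the counted steps; the same sum and allowance serve for a next step computed alike. Taken as it is, this step's barrier at M06-2X/def2-TZVP misses the one at ωB97M-V/def2-TZVP by 1.3 kcal/mol; with the median added it reads 35.7 kcal/mol and misses by 0.4 kcal/mol: within the allowance. This step belongs to the 44 steps counted.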